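`C/[C:1](O)=[C:9](/N)[C:3](N)=[O:5]`

The question asks what separates the barrier of this step between two kinds of calculation on one set of geometries, whether the step goes with its class, and what to allow for on a next step of that class. With a methyl and a hydroxyl group on C1, an amino group on C9 and an amino group on C3, the step as drawn is `C/[C:1](O)=[C:9](/N)[C:3](N)=[O:5]>>C[C:1]1(O)[O:5][C:3](N)=[C:9]1N`. In this step, as in every member of its class, a carbon-oxygen bond forms, a carbon-carbon single bond becomes a double bond, a carbon-carbon double bond becomes a single bond and a carbon-oxygen double bond becomes a single bond; the members are steps that start from one molecule, all from a public data set and recomputed here. The class takes in which changing bonds share an atom and leaves out all else in a structure; in size the members go up to 9 non-hydrogen atoms. The reactant `C/[C:1](O)=[C:9](/N)[C:3](N)=[O:5]` is an open chain. C1 and C9 are joined by a carbon-carbon double bond, and C9 is joined to C3, the carbon of a primary amide group whose carbonyl oxygen is O5. C1 and O5 stand at the two ends of the chain C1, C9, C3, O5. The new bond C1-O5 forms between these ends. C9-C1 drops to a single bond, C3-C9 rises to a double bond and C3-O5 drops to a single bond. The product `C[C:1]1(O)[O:5][C:3](N)=[C:9]1N` is new in its four-membered ring: C1 now bears four single bonds, to the methyl group, the hydroxyl group, O5 and C9, and O5 is a ring oxygen between C1 and C3. The geometries come from B3LYP-D3(BJ)/def2-SVP; the barriers, electronic energies in the gas phase, count from the minimum at the reactant end of the path. At M06-2X/def2-TZVP this step's barrier is 49.0 kcal/mol, at ωB97M-V/def2-TZVP 46.3 kcal/mol: a move by -2.7 kcal/mol. Among the 123 steps of its class computed alike the median move is -2.5 kcal/mol; between -3.0 kcal/mol and -2.0 kcal/mol lie eight of ten: this step lies inside that span. A next step of this class computed alike: its barrier at M06-2X/def2-TZVP plus the class's median, give or take 0.5 kcal/mol, is what to expect at ωB97M-V/def2-TZVP: it held in eight of ten or more of these steps. Left as it stands, this step's 49.0 kcal/mol at M06-2X/def2-TZVP lies 2.7 kcal/mol from its barrier at ωB97M-V/def2-TZVP; the class's median added gives a sum of 46.5 kcal/mol, 0.2 kcal/mol away: within the allowance. The 123 steps counted include this step.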